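How far along its path does the saddle point of the step below lie, and where does that place it among the steps of its class? Read from the drawn step, `C[C@H:7]1[CH:6]=[C:8](c2cccc(Cl)c2)[CH2:1][N:4]=[N:3]1>>C/[CH:7]=[CH:6]\[C:8](c1cccc(Cl)c1)=[CH2:1].[N:4]#[N:3]`, a methyl group and one hydrogen sit on C7, one hydrogen sits on the neighbouring C6, a meta-chlorophenyl group sits on C8, and C1 is a methylene carbon with two hydrogens. The reactant `C[C@H:7]1[CH:6]=[C:8](c2cccc(Cl)c2)[CH2:1][N:4]=[N:3]1` has a six-membered ring, and its atoms run in the order C7, C6, C8, C1, N4, N3. C7 is the one stereocentre as drawn. N3 is bonded to C7, N4 is bonded to C1, and a double bond joins the two nitrogens, which carry no substituent. A second ring double bond joins C6 and C8.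

The step drawn here, read from left to right, is a retro-Diels-Alder loss of dinitrogen from a 3,6-dihydropyridazine to a diene.

Two bonds break: C7-N3 and C1-N4. Both are ring bonds from carbon to nitrogen, and the ring opens at these two places to give two molecules, the diene `[CH2:1]=[C:8](/[CH:6]=[CH:7]\C)c1cccc(Cl)c1` and dinitrogen `[N:4]#[N:3]`. No bond forms between atoms that were apart. The remaining changes concern atoms that are already joined. C7-C6 rises to a double bond. C8-C1 rises to a double bond. C6-C8 drops to a single bond. N4-N3 rises to a triple bond. The four carbons stay joined as a chain in the order C7, C6, C8, C1.

Of the two carbons that part from nitrogen, C7 carries the methyl group and C1 carries only hydrogens. The meta-chlorophenyl group stands on C8, which is directly bonded to C1, and C6 stands between C8 and C7. In the diene the methyl group is still on C7, the meta-chlorophenyl group is still on C8, an inner carbon of the chain, and C1 is a methylene end. The methyl group and C8 are drawn cis across C7-C6. None of the bonds within the aryl ring or to the methyl group changes.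

At B3LYP-D3(BJ)/def2-SVP in the gas phase: electronic energies, counted from the minimum at the reactant end of the path; a bond's progress is the share made of its change in Wiberg bond order between the path's two ends. The barrier comes to 12.7 kcal/mol, the reaction energy to -31.5 kcal/mol. The saddle point has C7-N3 at 1.90 Å (bond order 0.53) and C1-N4 at 1.82 Å (bond order 0.59). 42%: so far, on the mean, the two breaking bonds have come at the saddle point; over 274 steps of the class, computed alike, the median is 38%, and the middle eight tenths run from 35% to 41%: this step lies at the upper edge of that span, within a point of its end. Of these steps the half with a reaction energy of -31.5 kcal/mol or under has its saddle points at a median of 38%, the other half at 39%: within a point of each other: in this class the two halves do not part; this step is of the more downhill half. Three classes computed alike, in the order of their median reaction energies, each with that median and with the median of how far the bonds have come at its saddle points: this step's class, 274 steps: -31.5 kcal/mol, 38%; a transfer of two hydrogens from formic acid to a carbonyl group, drawn as one step, 66 steps: -17.7 kcal/mol, 42%; a Diels-Alder reaction of an azine with an alkene, 210 steps: -7.0 kcal/mol, 42%. On a next step of this step's class allow for 3 points to either side of the class's median: eight of ten or more of its steps lie within that. At the more reliable ωB97M-V/def2-TZVP the median reaction energy for the Diels-Alder reaction of an azine with an alkene would be about -13 kcal/mol in place of -7.0 kcal/mol.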